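How high is the barrier in `c1ccc([N+:7](=[CH2:9])[O-:3])cc1.O=C[CH:6]=[CH2:4]>>O=C[C@@H:6]1[CH2:9][N:7](c2ccccc2)[O:3][CH2:4]1`, and what does its transition state look like?

The forecaster thought that this would be a concerted move of the three-atom unit O3, N7 and C9 across the double bond C6-C4. As drawn, from left to right, this step is a 1,3-dipolar cycloaddition of a nitrone to an alkene. Let me fix the names before we go on: partner A is `[CH2:9]=[N+:7]([O-:3])c1ccccc1`, which bears O3, N7 and C9, and partner B is `[CH2:4]=[CH:6]C=O`, which bears C4 and C6.

Read the drawing with me. In partner A, N7 carries the phenyl ring and is bonded to both O3 and C9; N7 bears a formal positive charge and O3 a formal negative one. In partner B, C6 carries the formyl group and is double-bonded to C4. On the product side, C9-C6 and O3-C4 form, and C9-N7 and C6-C4 each drop to a single bond. The ring that results holds C6, C9, N7, O3 and C4, five atoms in all, with the phenyl ring still on N7 and the formyl group still on C6.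

Back to how the forecaster went on. The forecaster reasoned that partner A should be the electron-rich partner and partner B the electron-poor one. It reasoned that the formyl group would pull electron density out of C4 and leave C4 open to attack by O3. The forecaster expected the phenyl group on N7 to dampen the reactivity of partner A. The forecaster inferred a free-energy barrier from this pairing, counted from the complex of the two partners. It expected both new bonds to be long at the transition state and guessed a distance for each. The forecaster concluded that the transition state would be central.

Now the calculation, one question at a time, beginning with the distances you can picture. Take the bond from C9 to C6 at the saddle point. The optimised structure has C9-C6 measuring 2.27 Å at the transition state. The forecast of 2.35 Å for C9-C6 turned out 0.08 Å too long, which counts as a hit. O3-C4 is the next distance to ask about. In the same structure we find O3-C4 measuring 2.02 Å. The forecast of 2.05 Å for O3-C4 turned out 0.03 Å too long, which counts as a hit. For a yardstick, look at the finished ring, which has C9-C6 measuring 1.56 Å at the product end of the path and O3-C4 measuring 1.44 Å.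

A distance is one view of a bond, and bond orders give another. For those, charges are IAO charges and bond orders are Wiberg bond orders in the IAO basis, at B3LYP-D3(BJ)/def2-SVP. Compare the new bonds, C9-C6 with a bond order of 0.32 at the transition state and O3-C4 with a bond order of 0.40. The old frame answers with C9-N7 with a bond order of 1.38, C6-C4 with a bond order of 1.45 and N7-O3 with a bond order of 1.19. How far has each new bond travelled? C9-C6 has made 33% of its change in bond order, and O3-C4 has made 41% of its change in bond order. On average the two forming bonds stand at 37% of their change in bond order. The blind forecast that the transition state would be central does not hold: the transition state is early.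

Now the energies: here the level is ωB97M-V/def2-TZVP//B3LYP-D3(BJ)/def2-SVP in the gas phase, energies are told in free energy (low modes after Grimme, 1 M) and a barrier is measured from the complex of the two partners, save where something else is named. Begin with the frontier orbitals of the separate partners, where the gap from the HOMO of partner B to the LUMO of partner A at B3LYP-D3(BJ)/def2-SVP, 5.6 eV, is larger than the gap from the HOMO of partner A to the LUMO of partner B at B3LYP-D3(BJ)/def2-SVP, 4.2 eV. Look at charge next. Partner A has given up 0.07 e of charge at the transition state, and partner B has taken up 0.07 e of charge at the transition state. What does the bending of each partner cost? The electronic distortion energy of partner A at B3LYP-D3(BJ)/def2-SVP in the gas phase, 10.7 kcal/mol, is larger than that of partner B, 7.1 kcal/mol. Set against that cost is an electronic interaction energy of -17.4 kcal/mol between the two distorted partners at the transition state at B3LYP-D3(BJ)/def2-SVP in the gas phase. Over the whole step the calculation arrives at a reaction energy that comes to -24.8 kcal/mol in free energy (low modes after Grimme, 1 M) between the minima at the two ends of the path at ωB97M-V/def2-TZVP//B3LYP-D3(BJ)/def2-SVP in the gas phase.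

That leaves your question, the climb itself. This step needs a 13.3 kcal/mol barrier in free energy (low modes after Grimme, 1 M) above the complex of the two partners at ωB97M-V/def2-TZVP//B3LYP-D3(BJ)/def2-SVP in the gas phase. The blind forecast of 16.0 kcal/mol for the barrier in free energy (low modes after Grimme, 1 M) above the complex of the two partners at ωB97M-V/def2-TZVP//B3LYP-D3(BJ)/def2-SVP in the gas phase turned out 2.7 kcal/mol too high.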